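I start from the drawing: `CC(=O)OC[C:8](=[CH:1]/[CH:2]=[CH2:5])/[CH:11]=[CH:7]\[CH3:3]>>CC(=O)OC[C:8](/[CH:1]=[CH:2]\[CH3:5])=[CH:11]/[CH:7]=[CH2:3]`. I read the left side. C3 is a methyl carbon, and H3 is one of its hydrogens. C3 hangs on C7, and C7 is double-bonded to C11. C11 is joined by a single bond to C8. C8 carries a methylene that bears the ester group, and C8 is double-bonded to C1. C1 is singly bonded to C2, and C2 is double-bonded to the methylene end C5. I have a chain of seven carbons with a methyl at one end and a methylene at the other.

Now the right side. C5 is the methyl carbon there, and H3 sits on it. H3-C5 forms. H3-C3 breaks. I walk down the chain. C3-C7 rises to a double bond. C7-C11 drops to a single bond. C11-C8 rises to a double bond. C8-C1 drops to a single bond. C1-C2 rises to a double bond. C2-C5 drops to a single bond.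

As drawn, from left to right, this step is a [1,7]-sigmatropic hydrogen shift.

What should that cost? The forecaster judged the shift to be concerted and allowed. The forecaster reasoned that the chain must coil into a helix. The forecaster reasoned that part of the conjugation should be lost on the way. It expected those two costs to set the height of the barrier.

And the two ends? The forecaster reasoned that both sides held one cis propenyl arm and one vinyl arm. It expected the swap of the methyl to change little. It guessed that the product side would lie slightly under the reactant side.

I need energies now. I fix the terms: the level is ωB97M-V/def2-TZVP//B3LYP-D3(BJ)/def2-SVP in the gas phase and the energies are given in electronic energy, unless something else is named; a barrier is counted from the reactant at its lowest located minimum. The saddle point stands at a barrier in electronic energy above the reactant at its lowest located minimum at ωB97M-V/def2-TZVP//B3LYP-D3(BJ)/def2-SVP in the gas phase that comes to 27.4 kcal/mol. On the height: the blind forecast of 24.0 kcal/mol for the barrier in electronic energy above the reactant at its lowest located minimum at ωB97M-V/def2-TZVP//B3LYP-D3(BJ)/def2-SVP in the gas phase lies 3.4 kcal/mol under the calculated value.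

From where do I count? The reactant end of the path is a starting point of its own. Counted from there, the calculation has a barrier in electronic energy above the minimum at the reactant end of the path at ωB97M-V/def2-TZVP//B3LYP-D3(BJ)/def2-SVP in the gas phase that comes to 23.7 kcal/mol.

Next I keep the geometries and change the level: the barrier in electronic energy above the reactant at its lowest located minimum in the gas phase, always with the saddle point and the minima on both sides as optimised at B3LYP-D3(BJ)/def2-SVP, comes to 20.1 kcal/mol at B3LYP-D3(BJ)/def2-SVP, 22.2 kcal/mol at B3LYP-D3(BJ)/def2-TZVP, 18.7 kcal/mol at PBE0-D3(BJ)/def2-SVP, 25.0 kcal/mol at ωB97X-D/6-311+G(d,p) and 27.4 kcal/mol at ωB97M-V/def2-TZVP. I take the changes one at a time. First, in electronic energy in the gas phase, the change from B3LYP-D3(BJ)/def2-SVP to B3LYP-D3(BJ)/def2-TZVP//B3LYP-D3(BJ)/def2-SVP raises the barrier, counted from the reactant at its lowest located minimum, by 2.1 kcal/mol. Second, in electronic energy in the gas phase, the change from B3LYP-D3(BJ)/def2-SVP to PBE0-D3(BJ)/def2-SVP//B3LYP-D3(BJ)/def2-SVP lowers the barrier, counted from the reactant at its lowest located minimum, by 1.4 kcal/mol. Third, in electronic energy in the gas phase, the change from B3LYP-D3(BJ)/def2-SVP to ωB97X-D/6-311+G(d,p)//B3LYP-D3(BJ)/def2-SVP raises the barrier, counted from the reactant at its lowest located minimum, by 4.9 kcal/mol.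

Solvent comes last. I try one solvent with both continuum models: going from the gas phase to a conductor-like polarizable continuum model of acetonitrile at B3LYP-D3(BJ)/def2-SVP, in electronic energy, moves the barrier, counted from the reactant at its lowest located minimum, by 0.4 kcal/mol, which counts as about the same, and going from the gas phase to the SMD (solvation model based on density) continuum model of acetonitrile at B3LYP-D3(BJ)/def2-SVP, in electronic energy, moves the barrier, counted from the reactant at its lowest located minimum, by 0.3 kcal/mol, which counts as about the same. I repeat the check with the other solvent: going from the gas phase to a conductor-like polarizable continuum model of toluene at B3LYP-D3(BJ)/def2-SVP, in electronic energy, moves the barrier, counted from the reactant at its lowest located minimum, by 0.2 kcal/mol, which counts as about the same, and going from the gas phase to the SMD (solvation model based on density) continuum model of toluene at B3LYP-D3(BJ)/def2-SVP, in electronic energy, moves the barrier, counted from the reactant at its lowest located minimum, by 0.1 kcal/mol, which counts as about the same.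

Where does the step lead? The path ends with a 1.0 kcal/mol reaction energy in electronic energy between the minima at the two ends of the path at ωB97M-V/def2-TZVP//B3LYP-D3(BJ)/def2-SVP in the gas phase. I also note a 1.0 kcal/mol reaction energy in electronic energy between the minima at the two ends of the path at B3LYP-D3(BJ)/def2-SVP in the gas phase. The separate molecules show a 0.0 kcal/mol reaction energy in electronic energy between the separate, relaxed molecules of the two sides at ωB97M-V/def2-TZVP//B3LYP-D3(BJ)/def2-SVP in the gas phase. The blind forecast of -0.5 kcal/mol for the reaction energy in electronic energy between the separate, relaxed molecules of the two sides at ωB97M-V/def2-TZVP//B3LYP-D3(BJ)/def2-SVP in the gas phase lies 0.5 kcal/mol under the calculated value and counts as a hit.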